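I start with what is drawn. The dipole is `CC(C)(C)[CH:5]=[N+:7]=[N-:2]`. C5 carries a hydrogen and a tert-butyl group. C5 is joined to N7, and N7 to the terminal N2. The formal positive charge sits on N7, the negative one on N2. The alkyne is `FC(F)(F)[C:4]#[CH:3]`. C4 bears the trifluoromethyl group. C3 bears only a hydrogen.

The reactive ends of the dipole are C5 and N2. The alkyne offers C3 and C4. That leaves two ways to pair them.

In the path named substituted carbon at nitrogen, C5-C3 forms and N2-C4 forms. The whole change is `CC(C)(C)[CH:5]=[N+:7]=[N-:2].FC(F)(F)[C:4]#[CH:3]>>CC(C)(C)[C@@H:5]1[N:7]=[N:2][C:4](C(F)(F)F)=[CH:3]1`. The trifluoromethyl group ends up next to nitrogen in `CC(C)(C)[C@H]1C=C(C(F)(F)F)N=N1`.

In the path named substituted carbon at carbon, C5-C4 forms and N2-C3 forms. The product is `CC(C)(C)[C@@H]1N=NC=C1C(F)(F)F`. There the tert-butyl group and the trifluoromethyl group sit on neighbouring ring carbons. Each product is a ring of five atoms as drawn.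

What would one expect from the structures alone? The forecaster reasoned that the dipole pushes electron density out mainly from its carbon end. It reasoned that the tert-butyl group should add to that density. The forecaster thought that the trifluoromethyl group would polarize the triple bond toward the unsubstituted carbon as the receiving end. The dipole carbon should then bond to the carbon with the hydrogen. The forecaster argued that the two large groups would get in each other's way in the other pairing. The forecaster expected that the substituted carbon at nitrogen path would have the lower barrier.

I need energies now. A word on convention: what follows is electronic energy at ωB97M-V/def2-TZVP on geometries from B3LYP-D3(BJ)/def2-SVP in the gas phase wherever nothing else is named, with each barrier counted from the separated molecules. On the barriers, the blind forecast that the substituted carbon at nitrogen path would have the lower barrier does not hold: the barrier in electronic energy above the separated molecules at ωB97M-V/def2-TZVP//B3LYP-D3(BJ)/def2-SVP in the gas phase on the substituted carbon at carbon path, 8.2 kcal/mol, and that on the substituted carbon at nitrogen path, 8.2 kcal/mol, are about the same.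

I commit to the gap next. In the calculation, the barrier in electronic energy above the separated molecules at ωB97M-V/def2-TZVP//B3LYP-D3(BJ)/def2-SVP in the gas phase of the substituted carbon at nitrogen path and that of the substituted carbon at carbon path lie 0.0 kcal/mol apart, which counts as about the same.

Now I look at what sets the two transition states apart. For what comes next, by bond order is meant the Wiberg bond order in the IAO basis, at B3LYP-D3(BJ)/def2-SVP. On position, the transition state is early in both paths.

I take the substituted carbon at nitrogen path. There C5-C3 has made 28% of its change in bond order at the transition state of the substituted carbon at nitrogen path, and N2-C4 has made 19% of its change in bond order.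

I turn to the substituted carbon at carbon path. Here C5-C4 has made 26% of its change in bond order at the transition state of the substituted carbon at carbon path, and N2-C3 has made 23% of its change in bond order. The computed bond orders say that at the transition state of the substituted carbon at carbon path, C5-C4 and N2-C3 are about equally far along.

Side by side, the mean share of their change in bond order that the two forming bonds have made at the transition state of the substituted carbon at carbon path, 25%, and that at the transition state of the substituted carbon at nitrogen path, 23%, are about the same. On how evenly the bonds change, the synchronicity at the transition state of the substituted carbon at nitrogen path, 0.80, is smaller than that at the transition state of the substituted carbon at carbon path, 0.92.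

How do the two products compare in energy? The reaction energy in electronic energy between the separate, relaxed molecules of the two sides at ωB97M-V/def2-TZVP//B3LYP-D3(BJ)/def2-SVP in the gas phase on the substituted carbon at carbon path, -63.7 kcal/mol, and that on the substituted carbon at nitrogen path, -64.2 kcal/mol, are about the same.

One more check, at the level of the geometries themselves: the barrier in electronic energy above the separated molecules at B3LYP-D3(BJ)/def2-SVP in the gas phase on the substituted carbon at nitrogen path, 5.2 kcal/mol, is higher than that on the substituted carbon at carbon path, 3.6 kcal/mol.

I go back to the convention named above for the verdict: the substituted carbon at carbon path and the substituted carbon at nitrogen path lie too close to name a winner.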